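`C[C:7]1(C)[C:8](=O)[O:3][C@@H:2]1C1CCC1`

A: Two methyl groups sit on C7, and a hydrogen and a cyclobutyl group sit on C2. C8, next to C7, carries the carbonyl oxygen, and O3 links C8 to C2.

B: So C7, C8, O3 and C2 make one ring?

A: Yes, a four-membered lactone ring. The cyclobutyl group brings a second four-membered ring, attached at C2. The step to look at is `C[C:7]1(C)[C:8](=O)[O:3][C@@H:2]1C1CCC1>>C[C:7](C)=[C:8]=O.C1CC([CH:2]=[O:3])C1`.

B: What stands on the right?

A: Two molecules, `C[C:7](C)=[C:8]=O` and `[O:3]=[CH:2]C1CCC1`. The first holds C7 and C8 with the two methyl groups and the carbonyl oxygen. The second holds C2 and O3 with the hydrogen and the cyclobutyl group.

B: Then which ring bonds are lost?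

A: C7-C2 breaks and O3-C8 breaks. These two bonds share no atom, so the ring splits into two fragments of two atoms each.

B: And the two ring bonds that remain?

A: C7-C8 rises to a double bond, and C2-O3 rises to a double bond. C7 ends with its two methyl groups and a double bond to C8. C8 ends bonded to two atoms, C7 and its carbonyl oxygen, which makes the first product a ketene. C2 ends as the carbon of an aldehyde, keeping its hydrogen and its cyclobutyl group.

B: Does anything outside the lactone ring take part?

A: The methyl groups and the cyclobutane ring gain and lose no bond; each comes through as drawn.

B: What happens to the stereocentre at C2?

A: C2 bears four different groups in the lactone and is drawn with a stereo mark. In the aldehyde it has three neighbours, and the mark is gone.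

B: How high is the barrier to all this?

A: Energies are electronic, at B3LYP-D3(BJ)/def2-SVP; the barrier is counted from the minimum at the reactant end of the path; each number in a solvent rests on single points at the gas-phase geometries and is set against the gas phase; 0.5 kcal/mol or less counts as about the same. The calculation finds a barrier of 57.0 kcal/mol in the gas phase for this step.

B: The conductor-like model raises the barrier by 1.1 kcal/mol in acetonitrile and raises it by 0.7 kcal/mol in toluene.

A: SMD raises the barrier by 1.2 kcal/mol in acetonitrile and raises it by 0.6 kcal/mol in toluene.

B: For each solvent the two continuum models, the conductor-like one and SMD, give barriers within 0.5 kcal/mol of each other.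

A: The charges are IAO charges. The labelled atoms are the four ring atoms of the lactone as drawn, C7, C8, O3 and C2: C7-C2 and O3-C8 break, and C7-C8 and C2-O3 rise to double bonds. The labelled atoms bear 0.23 e more charge, whatever its sign, at the transition state than at the reactant end of the path. Of every 100 steps computed alike whose labelled atoms bear over 0.10 e more charge, signs aside, at the transition state, acetonitrile in the conductor-like model lowers the barrier in 64, leaves it about the same in 20 and raises it in 16: this step is one of the 16 with the higher barrier; in SMD acetonitrile raises this step's barrier.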